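`CC[C@:3]1(c2c(F)c(F)c(F)c(F)c2F)[CH2:6][C:1](=O)[O:2]1`

An ethyl group and a pentafluorophenyl ring sit on C3 in the reaction as drawn, `CC[C@:3]1(c2c(F)c(F)c(F)c(F)c2F)[CH2:6][C:1](=O)[O:2]1>>CC[C:3](c1c(F)c(F)c(F)c(F)c1F)=[CH2:6].O=[C:1]=[O:2]`. Both ring positions next to the point of attachment bear fluorine. The step drawn here, read from left to right, is a loss of carbon dioxide from a beta-lactone ([2+2] cycloreversion to an alkene).

What is the molecule on the left? The reactant, `CC[C@:3]1(c2c(F)c(F)c(F)c(F)c2F)[CH2:6][C:1](=O)[O:2]1`, is a lactone whose ring has four members. O2 links C3 to the carbonyl carbon C1, and the methylene carbon C6 closes the ring between C1 and C3. C1 also bears the carbonyl oxygen, the one oxygen without a label. Neither C3 nor C1 carries a hydrogen; the two hydrogens of the ring stand on C6. C3 has four different partners, O2, C6, the ethyl group and the fluorinated ring, and it is drawn as a stereocentre.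

What stands on the right? There are two molecules. The first, `[CH2:6]=[C:3](CC)c1c(F)c(F)c(F)c(F)c1F`, is an alkene in which C3 is doubly bonded to C6, a methylene end, and bears the ethyl group and the fluorinated ring. C3 has three partners here and is no stereocentre. The second, `O=[C:1]=[O:2]`, is carbon dioxide, with C1 between O2 and the oxygen that was the carbonyl oxygen.

Which bonds are gone? C6-C1 breaks. C3-O2 breaks.

Which bonds are new? No pair of atoms that is unbonded on the left is bonded on the right. C6-C3 rises to a double bond. O2-C1 rises to a double bond.

Reaction energies are differences between the separate, relaxed molecules of the two sides; electronic energies in the gas phase are used throughout; the geometries come from B3LYP-D3(BJ)/def2-SVP and stay the same at both levels. At B3LYP/def2-SVP this step's reaction energy is -14.1 kcal/mol; at B3LYP-D3(BJ)/def2-SVP it is -9.5 kcal/mol; that is a shift of +4.6 kcal/mol. Within the class, over 172 counted steps, the median shift is +4.2 kcal/mol and eight of ten fall between +3.4 kcal/mol and +4.8 kcal/mol; this step is among those counted and lies inside that span. As to a further step of the class, its reaction energy at B3LYP/def2-SVP plus 4.2 kcal/mol stands for the one at B3LYP-D3(BJ)/def2-SVP, usually to within 0.8 kcal/mol, that span's farthest reach from its median; the margin tells how well the one level can stand in for the other in this class, not how accurate either is. This step by the rule: -14.1 kcal/mol plus 4.2 kcal/mol comes to -9.9 kcal/mol, against -9.5 kcal/mol at B3LYP-D3(BJ)/def2-SVP, a gap of 0.4 kcal/mol, inside the margin.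

How often such an estimate holds was counted on some computed cases of the class; for further cases it may hold less often.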